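`Cl[C:3]#[N+:7][O-:2].CN(C)/[CH:4]=[CH:6]/C=O`

Which bonds have to be made and broken among the labelled atoms C3, C6, O2, C4 and N7 is read from the reaction as drawn: `Cl[C:3]#[N+:7][O-:2].CN(C)/[CH:4]=[CH:6]/C=O>>CN(C)[C@@H:4]1[O:2][N:7]=[C:3](Cl)[C@H:6]1C=O`. As drawn, from left to right, this step is a 1,3-dipolar cycloaddition of a nitrile oxide to an alkene.

On the left stands a nitrile oxide, `[O-:2][N+:7]#[C:3]Cl`: C3 carries a chlorine atom and a triple bond to N7, which has a formal positive charge, and N7 is bonded to O2, which has a formal negative charge. Its partner, `CN(C)/[CH:4]=[CH:6]/C=O`, is an alkene with the double bond C6-C4; C4 carries a dimethylamino group and one hydrogen, C6 a formyl group and one hydrogen, and the two groups are drawn trans. On the right stands one molecule, `CN(C)[C@@H:4]1[O:2][N:7]=[C:3](Cl)[C@H:6]1C=O`. Two bonds form: C3-C6 joins the nitrile carbon to the formyl-bearing alkene carbon, and O2-C4 joins the oxygen to the amino-bearing carbon. No bond breaks as drawn: C6-C4 drops to a single bond, and C3-N7 is drawn double on the right. The product is a five-membered ring in the sequence O2, N7, C3, C6, C4, with no formal charges. C4 is bonded to the ring oxygen O2 and to the amine nitrogen, and C4 and C6 are both drawn as stereocentres.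

The two levels differ in how the energy is computed, not in the structures: the geometries are those of B3LYP-D3(BJ)/def2-SVP; each reaction energy is taken between the separate, relaxed molecules of the two sides; electronic energies in the gas phase are used throughout. The reaction energy of this step is -33.7 kcal/mol at B3LYP/def2-SVP, -41.2 kcal/mol at B3LYP-D3(BJ)/def2-SVP; that is a shift of -7.5 kcal/mol. For this class (1,539 counted steps), the shift has a median of -7.3 kcal/mol, eight of ten from -8.8 kcal/mol to -5.9 kcal/mol; this step, one of those counted, lies inside that span. For a further step of this class, its reaction energy at B3LYP/def2-SVP less 7.3 kcal/mol stands for the one at B3LYP-D3(BJ)/def2-SVP, with a margin of 1.5 kcal/mol, that span's farthest reach from its median; the margin tells how well the one level can stand in for the other in this class, not how accurate either is. This step by the rule: -33.7 kcal/mol less 7.3 kcal/mol comes to -41.0 kcal/mol; the value computed at B3LYP-D3(BJ)/def2-SVP is -41.2 kcal/mol; the difference, 0.2 kcal/mol, is inside the margin. For steps much like this one the more reliable ωB97M-V/def2-TZVP puts the reaction energy about 10 kcal/mol lower than B3LYP-D3(BJ)/def2-SVP does, which would make it about -51 kcal/mol for this step.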